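The forecaster thought of charges on seeing `[CH2:2](CCC[N:6](CC)Cc1sc2c(cc(S(N)(=O)=O)o2)c1)[Br:5]>>c1(cc2c(o1)sc(c2)C[N+:6]1([CH2:2]CCC1)CC)S(=O)(N)=O.[Br-:5]`.

This is a cyclisation in which an amine drives out bromide from its own chain.

What can be read off the drawing? In the reactant, N6 carries an ethyl group, a methylene link to the fused ring system with the sulfonamide group, and a four-carbon chain whose terminal carbon C2 bears Br5. The product side shows a five-membered ring holding a positively charged nitrogen, beside a bromide anion. Two bonds change: N6-C2 forms and C2-Br5 breaks.

How high should the barrier be? The forecaster reasoned that two neutral groups would become a separated charge pair. It expected the developing charges to push the barrier up in the gas phase. It judged that the tether would make bringing the reacting ends together cheap. The forecaster thought the nitrogen a fairly good donor and bromide a good leaving group. It expected the electron-poor ring system to weaken the nitrogen slightly through the methylene link. It also expected that ring system to ease the positive charge a little through polarisability. The forecaster assumed that the five-membered closure would fall short of a straight line through nitrogen, carbon and bromine. It concluded with a single figure for the barrier.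

How long should the two changing bonds be at the saddle point? The forecaster expected C2-Br5 to be stretched well beyond its normal length. It reasoned that N6-C2 would be longer than the final ammonium bond and strongly formed. It argued that bromide should need strong participation from the nitrogen before leaving in the gas phase. The forecaster named a length for each bond.

Now the calculation.

The origin of the energies and geometries is OrbMol v2 (a neural network potential). Gas-phase electronic energy is meant, measured from the reactant-side minimum.

For this ring closure the computation yields a barrier that comes to 24.9 kcal/mol. The blind forecast of 21.0 kcal/mol for the barrier lay 3.9 kcal/mol too low. The step as a whole has a -3.4 kcal/mol reaction energy between the path's two minima, with the products still together as an ion pair. One starting conformer underlies the barrier.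

How far have the two bonds come at the transition state? Wiberg bond orders stem from GFN2-xTB. The optimised structure there has an N6-C2 bond order of 0.33 in the transition state beside a C2-Br5 bond order of 0.55.

What of the bond to bromine? The reactant shows C2-Br5 at 1.95 Å at the path's start, and the saddle point shows C2-Br5 of length 2.50 Å at the saddle point. The guess of 2.52 Å for C2-Br5 proved 0.02 Å too long.

And the bond to nitrogen? The product has N6-C2 measuring 1.51 Å at the end of the path, and the saddle point has N6-C2 at 2.02 Å at the saddle. The forecast of 2.07 Å for N6-C2 was 0.05 Å too long. The potential aims to copy ωB97M-V/def2-TZVPD.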